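`C[C:6]1=[CH:8][CH:4]=[CH:9][C@H:3]1[Si:2](C)(C)C>>C[C:6]1=[CH:3][C@H:9]([Si:2](C)(C)C)[CH:4]=[CH:8]1`

`C[Si:2](C)(C)[C@@H:3]1[CH:9]=[CH:4][CH:8]=[C:6]1F>>C[Si:2](C)(C)[C@H:9]1[CH:3]=[C:6](F)[CH:8]=[CH:4]1`

As drawn, from left to right, either reaction is a [1,5]-sigmatropic shift of a silyl group around a cyclopentadiene ring.

The methyl member and the fluoro member share a five-membered carbon ring with two double bonds and one saturated ring carbon, which carries a trimethylsilyl group and a hydrogen. In both reactants the ring runs C3, C9, C4, C8, C6 and back to C3; C3 is the saturated carbon, bonded to the silicon atom Si2, and the double bonds are C9-C4 and C8-C6. Si2-C3 breaks and Si2-C9 forms, so the silyl group ends on the ring neighbour C9. C3-C6 rises to a double bond and C4-C8 rises to a double bond; C9-C4 drops to a single bond and C8-C6 drops to a single bond. The one group that differs stands on C6: a methyl group in the methyl member, a fluorine atom in the fluoro member. C6 is a direct neighbour of C3, the carbon that loses the bond to silicon, and C3 stands between C6 and C9, the carbon that gains it. Each product is a cyclopentadiene with C9 as its saturated carbon, bearing the trimethylsilyl group and a hydrogen, and with C3-C6 and C4-C8 as its double bonds.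

Every barrier below is an electronic energy at B3LYP-D3(BJ)/def2-SVP; the two barriers have the same kind of zero: the reactant at its lowest located minimum; gaps of 1.0 kcal/mol or less are left uncalled; each structure is the one optimised in the gas phase, with the solvent model added by a single-point calculation.

In the gas phase one finds a barrier of 15.5 kcal/mol for the methyl member and of 16.8 kcal/mol for the fluoro member; between the two lies a gap of 1.3 kcal/mol, the methyl member being the lower.

In a conductor-like polarizable continuum model of acetonitrile the calculation gives 15.4 kcal/mol for the methyl member and 16.2 kcal/mol for the fluoro member: the two lie 0.8 kcal/mol apart, too close to call.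

With the change of medium the methyl member's barrier moves by -0.1 kcal/mol and the fluoro member's by -0.6 kcal/mol; with its sign, as the fluoro member's barrier less the methyl member's, the gap reads +1.3 kcal/mol and then +0.8 kcal/mol: a move of 0.5 kcal/mol.

For the 132 pairs counted in this class, which 107 reactions make up, by size, the median move is 0.1 kcal/mol for a barrier and 0.2 kcal/mol for a gap, and eight gaps of ten move by 0.5 kcal/mol or less; among the 98 pairs with a called gap in the gas phase the order is the same in the conductor-like model of acetonitrile for 95, the other way round for none and too close to call for 3; the count takes in this pair too.

With a further pair of the class in view, the gap in the conductor-like model of acetonitrile is usually found within 0.5 kcal/mol of the gap in the gas phase; a barrier by itself moves by 0.1 kcal/mol in the median, no further than a gap (0.2 kcal/mol); these numbers are on the change of medium alone, not on how true the continuum model is.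

With 0.5 kcal/mol, the move of this pair's gap lies within the allowance of 0.5 kcal/mol; and the order that is called in the gas phase cannot be called in the conductor-like model of acetonitrile.

How often such an estimate holds was counted on some computed cases of the class; for further cases it may hold less often.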